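`C[C:8]([CH3:1])=[CH:7][N-:10][N+:4]#[C:5]c1ccc(C(F)(F)F)cc1`

One bond has to be made, H1-C5, and one has to be broken, H1-C1, in `C[C:8]([CH3:1])=[CH:7][N-:10][N+:4]#[C:5]c1ccc(C(F)(F)F)cc1>>C[C:8](=[CH2:1])/[CH:7]=[N:10]\[N:4]=[CH:5]\c1ccc(C(F)(F)F)cc1`. As drawn, from left to right, this step is a [1,6] shift of hydrogen from a methyl group, cis to the dipole on the far carbon of the vinyl group, to the nitrile carbon of an N-vinyl nitrile imine, giving an azine. This shift is one of two rival steps of this nitrile imine, and this calculation does not show it to beat the other, ring closure to a 4H-pyrazole.

What is the reactant? C8 carries two methyl groups, one of which is built on C1, and a double bond to C7. C7 bears one hydrogen and is joined to N10. N10 has the formal negative charge and is joined to N4, which has the formal positive charge. N4 is triple-bonded to C5, and C5 carries a benzene ring with a trifluoromethyl group in the para position.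

What is the product, and how do its bonds differ? H1 passes from C1 to C5. C1-C8 rises to a double bond, which makes C1 a methylene end. C8-C7 drops to a single bond, and C7-N10 rises to a double bond. N4-C5 goes from a triple bond to a double bond. The azine has no formal charges.

What sits at the two reacting carbons? On the reactant side, C1 has three hydrogens and C5 has none. On the product side, C1 has two hydrogens, and C5 bears the former H1, the benzene ring and N4.

How are the new double bonds drawn? Across C7-N10, C8 and N4 stand cis. Across N4-C5, N10 and the benzene ring stand trans, and H1 stands cis to N10.

A reaction energy is the difference between the reactant and the product, each at its lowest located minimum; the comparison is of electronic energies in the gas phase; both levels are run on one set of geometries, from B3LYP-D3(BJ)/def2-SVP. This step's reaction energy reads -20.0 kcal/mol at B3LYP-D3(BJ)/def2-SVP and -21.1 kcal/mol at B3LYP-D3(BJ)/def2-TZVP; the shift is -1.1 kcal/mol. Among the 99 steps counted for this class, the median shift is -1.4 kcal/mol, with eight of ten between -1.9 kcal/mol and -0.7 kcal/mol; this step, one of those counted, lies inside that span. As to a further step of the class, its reaction energy at B3LYP-D3(BJ)/def2-SVP less 1.4 kcal/mol stands for the one at B3LYP-D3(BJ)/def2-TZVP, usually to within 0.7 kcal/mol, that span's farthest reach from its median; the margin tells how well the one level can stand in for the other in this class, not how accurate either is. On this step: -20.0 kcal/mol less 1.4 kcal/mol gives -21.4 kcal/mol; at B3LYP-D3(BJ)/def2-TZVP the calculation gives -21.1 kcal/mol, 0.3 kcal/mol away, inside the margin; taken over unchanged, the value at B3LYP-D3(BJ)/def2-SVP would lie 1.1 kcal/mol from the one at B3LYP-D3(BJ)/def2-TZVP.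

How often such an estimate holds was counted on some computed cases of the class; for further cases it may hold less often.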